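`C[C:7](C)(/[CH:4]=[CH:1]/F)[S:8][C:6]#[N:5]`

Two methyl groups sit on C7, the carbon that holds the thiocyanate sulfur S8, and a fluorine sits on C1, the other end of the C4-C1 double bond, in the reaction as drawn: `C[C:7](C)(/[CH:4]=[CH:1]/F)[S:8][C:6]#[N:5]>>C[C:7](C)=[CH:4][C@H:1](F)[N:5]=[C:6]=[S:8]`. As drawn, from left to right, this step is a [3,3]-sigmatropic rearrangement of an allylic cyanate or thiocyanate to an isocyanate or isothiocyanate. On paper, N5-C1 forms and S8-C7 breaks, and the reacting atoms form a ring of six atoms at the transition state. In the same step C7-C4 rises to a double bond, C4-C1 drops to a single bond, N5-C6 drops from a triple to a double bond and C6-S8 rises to a double bond. The nitrogen of the cyano group ends up on the fluorine-bearing carbon, and the sulfur stays on C6 as the end of the new isothiocyanate.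

How hard should that be? The forecaster expected the two methyl groups on C7 to weaken the breaking bond. A trisubstituted alkene forming in its place should bring the barrier down as well. The fluorine on C1 should somewhat deactivate that carbon toward the arriving nitrogen. The forecaster judged that the methyl effect would outweigh the fluorine. On the energy of the whole step, the isothiocyanate linkage should be more stable than the thiocyanate linkage. The alkene should gain a substituent, and the tertiary carbon should be relieved of its sulfur. Fluorine and nitrogen on one saturated carbon were thought to be a stabilising pair. The forecaster concluded that the step would be clearly exothermic.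

Now for the calculation. What follows is electronic energy at ωB97M-V/def2-TZVP on geometries from B3LYP-D3(BJ)/def2-SVP in the gas phase, with each barrier counted from the reactant at its lowest located minimum, wherever nothing else is named. The step faces a 22.5 kcal/mol barrier above the reactant at its lowest located minimum, in electronic energy at ωB97M-V/def2-TZVP//B3LYP-D3(BJ)/def2-SVP in the gas phase. The blind forecast of 24.0 kcal/mol for the barrier in electronic energy above the reactant at its lowest located minimum at ωB97M-V/def2-TZVP//B3LYP-D3(BJ)/def2-SVP in the gas phase lies 1.5 kcal/mol over the calculated value and counts as a hit.

A second starting point is the reactant end of the path itself, which gives a 22.5 kcal/mol barrier above the minimum at the reactant end of the path, in electronic energy at ωB97M-V/def2-TZVP//B3LYP-D3(BJ)/def2-SVP in the gas phase.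

Next, keep the structures and swap the method. On the geometries optimised at B3LYP-D3(BJ)/def2-SVP, the saddle point's and those of the minima on both sides, the barrier in electronic energy above the reactant at its lowest located minimum in the gas phase comes to 13.7 kcal/mol at B3LYP-D3(BJ)/def2-SVP, 16.9 kcal/mol at PBE0-D3(BJ)/def2-SVP, 20.6 kcal/mol at ωB97X-D/def2-SVP, 21.5 kcal/mol at ωB97X-D/def2-TZVP and 22.5 kcal/mol at ωB97M-V/def2-TZVP. Taken one at a time, in electronic energy in the gas phase, the change from B3LYP-D3(BJ)/def2-SVP to PBE0-D3(BJ)/def2-SVP//B3LYP-D3(BJ)/def2-SVP raises the barrier, counted from the reactant at its lowest located minimum, by 3.2 kcal/mol. In the same way, in electronic energy in the gas phase, the change from B3LYP-D3(BJ)/def2-SVP to ωB97X-D/def2-SVP//B3LYP-D3(BJ)/def2-SVP raises the barrier, counted from the reactant at its lowest located minimum, by 6.9 kcal/mol. With the triple-zeta basis, in electronic energy in the gas phase, the change from B3LYP-D3(BJ)/def2-SVP to ωB97X-D/def2-TZVP//B3LYP-D3(BJ)/def2-SVP raises the barrier, counted from the reactant at its lowest located minimum, by 7.8 kcal/mol.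

A chemist choosing a solvent looks at the continuum models last. At B3LYP-D3(BJ)/def2-SVP, in electronic energy, a conductor-like polarizable continuum model of acetonitrile in place of the gas phase lowers the barrier, counted from the reactant at its lowest located minimum, by 1.6 kcal/mol. The second model of that solvent tells its own story: at B3LYP-D3(BJ)/def2-SVP, in electronic energy, the SMD (solvation model based on density) continuum model of acetonitrile in place of the gas phase lowers the barrier, counted from the reactant at its lowest located minimum, by 2.8 kcal/mol. Turning to the other solvent, at B3LYP-D3(BJ)/def2-SVP, in electronic energy, the SMD (solvation model based on density) continuum model of toluene in place of the gas phase lowers the barrier, counted from the reactant at its lowest located minimum, by 1.7 kcal/mol. At B3LYP-D3(BJ)/def2-SVP, in electronic energy, a conductor-like polarizable continuum model of toluene in place of the gas phase moves the barrier, counted from the reactant at its lowest located minimum, by 0.8 kcal/mol: the two values count as about the same.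

Where does the step lead? The path ends at a reaction energy that comes to -7.2 kcal/mol between the minima at the two ends of the path, in electronic energy at ωB97M-V/def2-TZVP//B3LYP-D3(BJ)/def2-SVP in the gas phase. The step also comes with a reaction energy that comes to -7.2 kcal/mol between the reactant and the product, each at its lowest located minimum, in electronic energy at ωB97M-V/def2-TZVP//B3LYP-D3(BJ)/def2-SVP in the gas phase. The geometry method gives a reaction energy that comes to -14.4 kcal/mol between the minima at the two ends of the path, in electronic energy at B3LYP-D3(BJ)/def2-SVP in the gas phase. The blind forecast of -12.0 kcal/mol for the reaction energy in electronic energy between the reactant and the product, each at its lowest located minimum at ωB97M-V/def2-TZVP//B3LYP-D3(BJ)/def2-SVP in the gas phase lies 4.8 kcal/mol under the calculated value.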